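Start with what the forecaster could see, and what was hidden. It had the two drawn molecules, the list of bonds that change, and the method to be used. It had no energy, no length, no bond order from the calculation. You are in the same position for the next few minutes.

Look at the whole step: `O[CH:7]=[O:9].C=C(C)[CH:1](C)[OH:2]>>O[CH2:7][OH:9].C=C(C)[C:1](C)=[O:2]`. To keep the names straight, partner A is `C=C(C)[CH:1](C)[OH:2]`, which bears C1, O2, H1 and H2, and partner B is `[O:9]=[CH:7]O`, which bears C7 and O9. What must happen? C7-H1 forms and O9-H2 forms, while H1-C1 breaks and H2-O2 breaks. In the drawn structures C1-O2 rises to a double bond and C7-O9 drops to a single bond. The alcohol leaves as `C=C(C)C(C)=O` and the acid leaves as `OCO`. The six reacting atoms make a ring of six at the transition state.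

How did the forecaster go on from there? The forecaster reasoned that two hydrogens would have to be partly detached at once, with no catalyst to help. It reasoned that stretching two strong bonds in one cyclic arrangement should be costly. The new carbonyl group at C1 was expected to profit from conjugation with the neighbouring double bond, which should ease the climb somewhat. The forecaster thought that the acid would be a reluctant acceptor, and it reasoned that turning the acid's carbonyl group into a diol would give up stabilisation. The step as a whole should therefore cost energy, in the forecaster's view. From this the forecaster concluded that the transition state would be late. It expected H1 to lie closer to C7 than to C1 at that point. For the barrier, the forecaster judged that the value should sit near the top of what such transfers need.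

Now the calculation, one question at a time. Where does H1 sit at the saddle point? On the side of the acid, the optimised structure has C7-H1 measuring 1.30 Å at the transition state. On this distance, the forecast of 1.32 Å for C7-H1 was 0.02 Å too long, which counts as a hit. And the bond that H1 is leaving? The same structure shows H1-C1 measuring 1.41 Å. The forecast of 1.42 Å for H1-C1 was 0.01 Å too long, which counts as a hit.

How far have the bonds come? You need a convention before you read such figures: charges are IAO charges and bond orders are Wiberg bond orders in the IAO basis, at B3LYP-D3(BJ)/def2-SVP. For the hydrogen that travels between the carbon atoms, H1-C1 has made 58% of its change in bond order at the transition state, and C7-H1 has made 56% of its change in bond order. For the hydrogen that travels between the oxygen atoms, H2-O2 has made 47% of its change in bond order, and O9-H2 has made 49% of its change in bond order. Over the whole set, on average the four forming and breaking bonds stand at 52% of their change in bond order. That brings you to the position of the saddle point on the path: the blind forecast that the transition state would be late does not hold: this is a central transition state.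

What is left is the height of the climb. One more convention belongs here: barriers are counted from the separated molecules; unless something else is named they are given in electronic energy, in the gas phase, at M06-2X/def2-TZVP//B3LYP-D3(BJ)/def2-SVP. You can ask what each molecule pays to reach its shape at the saddle point, and the decomposition says that the 52.0 kcal/mol of electronic energy to distort partner A, the 20.6 kcal/mol of electronic energy to distort partner B and the electronic interaction energy of -45.3 kcal/mol between them add up to the barrier of 27.3 kcal/mol in electronic energy above the separated molecules at B3LYP-D3(BJ)/def2-SVP in the gas phase. With the refined energies, the reaction comes out with a 34.9 kcal/mol barrier in electronic energy above the separated molecules at M06-2X/def2-TZVP//B3LYP-D3(BJ)/def2-SVP in the gas phase. As for the height, the blind forecast of 39.0 kcal/mol for the barrier in electronic energy above the separated molecules at M06-2X/def2-TZVP//B3LYP-D3(BJ)/def2-SVP in the gas phase was 4.1 kcal/mol too high.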